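The labelled reaction `C/[N:3]=[CH:4]/[CH:5]=[CH:2]\[O:1][C:8](=O)c1ccc(Cl)cc1>>C[N:3](/[CH:4]=[CH:5]\[CH:2]=[O:1])[C:8](=O)c1ccc(Cl)cc1` has a methyl group on N3 and a para-chlorobenzoyl group on O1. The step drawn here, read from left to right, is a 1,5-shift of an acyl group from oxygen to nitrogen. In the reactant, N3 has two neighbours, the methyl carbon and C4, and is joined to C4 by a double bond; it carries no hydrogen. C4 bears one hydrogen and is joined to C5 by a single bond. C5 and C2 each bear one hydrogen and share a double bond. C2 holds O1 by a single bond, and O1 is the ester oxygen, with C8 as its second neighbour. C8 is the carbonyl carbon of the ester group: it has a double bond to an oxygen that carries no label and a single bond to the aryl ring, whose chlorine stands on the ring carbon opposite the point of attachment. The chain O1, C2, C5, C4, N3 counts five atoms, with C8 attached at its oxygen end. As drawn, C4 and O1 are cis across the double bond between C5 and C2, and the methyl group and C5 are trans across the double bond between N3 and C4. The N3-C8 bond forms and the O1-C8 bond breaks, so the acyl group passes from O1 to N3 with its carbonyl oxygen and aryl ring intact. Along the chain, C4-C5 rises to a double bond, C2-O1 rises to a double bond, N3-C4 drops to a single bond and C5-C2 drops to a single bond. The product is thus an amide at N3, whose three neighbours are the methyl carbon, C4 and C8; C2 now ends the chain as an aldehyde carbon with one hydrogen and a double bond to O1, and the new double bond between C4 and C5 has N3 and C2 cis as drawn. Both barriers are electronic energies in the gas phase, counted from the reactant at its lowest located minimum, on geometries from B3LYP-D3(BJ)/def2-SVP. 17.4 kcal/mol at B3LYP/def2-SVP, 12.8 kcal/mol at B3LYP-D3(BJ)/def2-SVP: this step's barrier moves by -4.6 kcal/mol between the two. Its class, 96 steps computed alike, has a median of -2.5 kcal/mol for that change, with eight of ten from -4.8 kcal/mol to -0.6 kcal/mol: this step lies inside that span. What to allow for on a next step of this class computed alike: 2.3 kcal/mol around the barrier at B3LYP/def2-SVP with the class's median added, as in eight of ten or more of these steps. For this step the sum is 14.9 kcal/mol and the barrier at B3LYP-D3(BJ)/def2-SVP 12.8 kcal/mol: 2.1 kcal/mol apart, within the allowance; taken as it is, the barrier at B3LYP/def2-SVP misses that at B3LYP-D3(BJ)/def2-SVP by 4.6 kcal/mol; this step is one of the 96 steps counted.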